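`C[CH:6]=[C:1]=O.COc1ccccc1[CH:4]=[O:9]>>COc1ccccc1[C@@H:4]1[C@H:6](C)[C:1](=O)[O:9]1`

`O=[C:1]=[CH:6]Br.COc1ccccc1[CH:4]=[O:9]>>COc1ccccc1[C@H:4]1[C@@H:6](Br)[C:1](=O)[O:9]1`

The two reactions shown share their class: either one, taken from left to right as drawn, is a [2+2] cycloaddition of a ketene with a carbonyl compound to a beta-lactone.

The same aldehyde stands on the left-hand side of both reactions: a benzene ring with a methoxy group and, on the neighbouring ring carbon, the carbonyl carbon C4, which carries one hydrogen and is double-bonded to O9. Its partner on that side is a ketene, in which C6 is double-bonded to C1 and C1 is double-bonded to an oxygen atom. On the right-hand side of each reaction stands a single molecule, a beta-lactone with a four-membered ring. The ring runs through C4, C6, C1 and O9. It holds two bonds that the left-hand side lacks: C6-C4 and C1-O9. C6-C1 drops to a single bond, and so does C4-O9. The one group that is changed stands on C6: the methyl member has a methyl group there, the bromo member a bromine atom. On the left-hand side that group sits on a ketene carbon, directly on an atom whose bonds change, with C1 as the adjacent such atom. On the right-hand side it sits on the same atom, now a ring carbon bonded to both C4 and C1, with O9 across the ring.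

Structures are not part of the comparison: reactants and products are those of B3LYP-D3(BJ)/def2-SVP, and so are the harmonic frequencies; only the kind of energy changes; level and medium stay B3LYP-D3(BJ)/def2-SVP and the gas phase; lower means further towards the negative; at 1.0 kcal/mol or less apart, two reaction energies are too close to call; a reaction energy is, for both members, the difference between the separate, relaxed molecules of the two sides, left-hand side subtracted from right-hand side; zero-point correction means adding, for each molecule, the energy that its harmonic vibrations keep at absolute zero.

For the reaction energy in electronic energy the calculation returns -31.9 kcal/mol for the methyl member and -33.6 kcal/mol for the bromo member: the bromo member is lower in reaction energy by 1.7 kcal/mol.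

The methyl member's reaction energy in the zero-point-corrected energy amounts to -27.4 kcal/mol, the bromo member's to -29.5 kcal/mol; the two differ by 2.1 kcal/mol, with the bromo member the lower.

The difference, the bromo member's reaction energy less the methyl member's, is what a formal exchange would cost or give: the bromo member's reaction forwards together with the methyl member's backwards.

Between electronic energy and the zero-point-corrected energy the shifts in reaction energy are +4.5 kcal/mol for the methyl member, +4.1 kcal/mol for the bromo member; that takes the difference from -1.7 kcal/mol to -2.1 kcal/mol: a change of 0.4 kcal/mol.

For this class the count runs over 461 pairs, which draw on 357 reactions: a pair's difference changes by a median of 0.2 kcal/mol, against 4.8 kcal/mol for a reaction energy alone, both as sizes; in eight pairs out of ten the change is 0.4 kcal/mol or less; a lower member is named in electronic energy in 393 pairs; in the zero-point-corrected energy that member stays lower in 388, gives way in none, and the call is too close in 5; this pair is part of that count.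

Looking ahead to the next pair of this class, the difference in electronic energy serves as the estimate in the zero-point-corrected energy, to within 0.4 kcal/mol eight times out of ten; the lower member stays the lower in 388 of 393 pairs that can be ranked; for a single reaction energy the median shift is 4.8 kcal/mol, two times the difference's 0.2 kcal/mol or more; the accuracy of the harmonic treatment is not what these counts test.

This pair: a change of 0.4 kcal/mol in the difference, within the 0.4 kcal/mol that covers eight pairs in ten; the ranking is the same both times: the bromo member lies lower in electronic energy and in the zero-point-corrected energy.

How often such an estimate holds was counted on some computed cases of the class; for further cases it may hold less often.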